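`[CH:2]#[N+:3][CH2-:7].CCS[CH:6]=[CH2:1]`

Two bonds have to be made: C2-C1 forms and C7-C6 forms. None is broken outright. The partners are `[CH:2]#[N+:3][CH2-:7]`, a chain of three atoms with C2 and C7 at its ends and N3 between them, and `CCS[CH:6]=[CH2:1]`, whose carbon-carbon double bond joins C1 and C6, with the ethylthio group on C6.

What comes out of joining these ends? C2 meets the unsubstituted C1, and C7 meets the sulfur-bearing C6, so a ring closes. The product `CCS[C@@H:6]1[CH2:7][N:3]=[CH:2][CH2:1]1` holds a five-membered ring. In it C1-C6 drops to a single bond. N3 keeps a double bond to C2.

At which level were the structures found? The saddle point and the minima on both sides were optimised at B3LYP-D3(BJ)/def2-SVP in the gas phase. Every other level named below is a single point on those geometries.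

How high is the climb to the saddle point, and how does the number differ from one level to another? A convention comes before the answer: unless something else is named, an energy here is an electronic energy at B3LYP-D3(BJ)/def2-SVP in the gas phase, and a barrier is counted from the separated molecules.

What do the six levels give for the climb? In the calculation, on the geometries optimised at B3LYP-D3(BJ)/def2-SVP, the saddle point's and those of the minima on both sides, the barrier in electronic energy above the separated molecules in the gas phase comes to 3.8 kcal/mol at B3LYP-D3(BJ)/def2-SVP, 1.9 kcal/mol at B3LYP-D3(BJ)/6-31G(d), 5.3 kcal/mol at B3LYP-D3(BJ)/def2-TZVP, 3.0 kcal/mol at M06-2X/6-31G(d), 6.1 kcal/mol at ωB97X-D/def2-SVP and 7.7 kcal/mol at ωB97X-D/def2-TZVP.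

What does the ring closure give back? At the geometry's own level the calculation finds a reaction energy in electronic energy between the separate, relaxed molecules of the two sides at B3LYP-D3(BJ)/def2-SVP in the gas phase that comes to -69.7 kcal/mol. With the second basis set there is a reaction energy in electronic energy between the separate, relaxed molecules of the two sides at B3LYP-D3(BJ)/6-31G(d)//B3LYP-D3(BJ)/def2-SVP in the gas phase that comes to -74.0 kcal/mol, and with the third a reaction energy in electronic energy between the separate, relaxed molecules of the two sides at B3LYP-D3(BJ)/def2-TZVP//B3LYP-D3(BJ)/def2-SVP in the gas phase that comes to -65.1 kcal/mol. Next stands a reaction energy in electronic energy between the separate, relaxed molecules of the two sides at M06-2X/6-31G(d)//B3LYP-D3(BJ)/def2-SVP in the gas phase that comes to -80.7 kcal/mol. The remaining pair of levels yields a reaction energy in electronic energy between the separate, relaxed molecules of the two sides at ωB97X-D/def2-SVP//B3LYP-D3(BJ)/def2-SVP in the gas phase that comes to -78.3 kcal/mol and a reaction energy in electronic energy between the separate, relaxed molecules of the two sides at ωB97X-D/def2-TZVP//B3LYP-D3(BJ)/def2-SVP in the gas phase that comes to -74.0 kcal/mol.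

How does each barrier stand against that of the geometry's own level? Taking the levels in the same order, in electronic energy in the gas phase, the change from B3LYP-D3(BJ)/def2-SVP to B3LYP-D3(BJ)/6-31G(d)//B3LYP-D3(BJ)/def2-SVP lowers the barrier, counted from the separated molecules, by 1.9 kcal/mol. In electronic energy in the gas phase, the change from B3LYP-D3(BJ)/def2-SVP to B3LYP-D3(BJ)/def2-TZVP//B3LYP-D3(BJ)/def2-SVP raises the barrier, counted from the separated molecules, by 1.5 kcal/mol.

And with another exchange-correlation recipe? In electronic energy in the gas phase, the change from B3LYP-D3(BJ)/def2-SVP to M06-2X/6-31G(d)//B3LYP-D3(BJ)/def2-SVP moves the barrier, counted from the separated molecules, by 0.8 kcal/mol, which counts as about the same.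

That leaves the last pair. In electronic energy in the gas phase, the change from B3LYP-D3(BJ)/def2-SVP to ωB97X-D/def2-SVP//B3LYP-D3(BJ)/def2-SVP raises the barrier, counted from the separated molecules, by 2.3 kcal/mol. In electronic energy in the gas phase, the change from B3LYP-D3(BJ)/def2-SVP to ωB97X-D/def2-TZVP//B3LYP-D3(BJ)/def2-SVP raises the barrier, counted from the separated molecules, by 3.9 kcal/mol.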